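Which bonds have to be made and broken in `[CH:9]#[N+:3][O-:7].c1coc([CH:4]=[O:8])n1>>c1coc([C@H:4]2[O:7][N:3]=[CH:9][O:8]2)n1`, and what sits at the reacting atoms?

The step drawn here, read from left to right, is a 1,3-dipolar cycloaddition of a nitrile oxide to a carbonyl group.

Two bonds have to be made. C9-O8 joins the carbon of the nitrile oxide to the carbonyl oxygen, and O7-C4 joins the oxygen of the nitrile oxide to the carbonyl carbon. As drawn, nothing has to be broken outright: every atom keeps the neighbours it had and gains a new one or stays as it was. Three existing bonds still need a look. C9-N3 is drawn as a triple bond in the reactant and as a double bond in the product. O8-C4 drops to a single bond. N3-O7 is drawn as a single bond on both sides of the arrow.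

Now take the molecules one at a time. The nitrile oxide is a chain of three heavy atoms, C9, N3 and O7. C9 carries one hydrogen, N3 carries a formal positive charge, and O7 carries a formal negative charge. The other molecule is an aldehyde: C4 bears one hydrogen, the double bond to O8, and an oxazole ring. That ring is attached through its carbon between the ring oxygen and the ring nitrogen, and it is drawn the same on both sides of the arrow.

In the product a new ring runs through C9, O8, C4, O7 and N3, and the formal charges are gone. C4 now bears its hydrogen, the oxazole ring, O7 and O8, and it is drawn with a defined configuration. C9 bears its hydrogen, O8 and the double bond to N3.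

The geometries come from B3LYP-D3(BJ)/def2-SVP; the barriers, electronic energies in the gas phase, count from the separated molecules. 12.4 kcal/mol at B3LYP-D3(BJ)/def2-SVP, 15.2 kcal/mol at ωB97M-V/def2-TZVP: this step's barrier moves by +2.8 kcal/mol between the two. Among the 47 steps of its class computed alike the median move is +2.2 kcal/mol; between +1.5 kcal/mol and +3.0 kcal/mol lie eight of ten: this step lies inside that span. What to allow for on a next step of this class computed alike: 0.8 kcal/mol around the barrier at B3LYP-D3(BJ)/def2-SVP with the class's median added, as in eight of ten or more of these steps. This step's own sum, 14.6 kcal/mol, misses its barrier at ωB97M-V/def2-TZVP by 0.6 kcal/mol: within the allowance; with nothing added the two barriers lie 2.8 kcal/mol apart; this step is itself among the 47 steps counted.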